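Right, the drawing comes first: `C/[CH:1]=[CH:7]/[CH:6]=[CH2:9].O=C(C1CC1)[CH:5]=[CH2:3]>>C[C@@H:1]1[CH:7]=[CH:6][CH2:9][CH2:3][C@@H:5]1C(=O)C1CC1`. C1 carries a methyl group. C5 carries the carbonyl group, and the carbonyl carbon carries a cyclopropyl ring. C3 and C9 are methylene ends. C7 and C6 stand between C1 and C9 in the chain of four carbons.

As drawn, from left to right, this step is a Diels-Alder reaction.

I commit to the bonds now. C9-C3 forms. C1-C5 forms. That makes two new bonds, and the product has a six-membered ring. C7-C1 drops to a single bond. C9-C6 drops to a single bond. C3-C5 drops to a single bond. C6-C7 rises to a double bond.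

Now the saddle point. In the calculation its shape is endo, and the carbonyl group is s-cis to the reacting C3-C5 double bond. This saddle point and the minima on both sides were optimised at B3LYP-D3(BJ)/def2-SVP in the gas phase. Every other level here is a single point on those structures.

Three questions are open. What barrier does the geometry's own level give? What barrier does each other level give for this saddle point? By how much does each differ from the first?

I fix the convention. The level is B3LYP-D3(BJ)/def2-SVP in the gas phase, the energies are given in electronic energy and a barrier is counted from the separated molecules, unless something else is named.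

I start the barriers with the home entry: the calculation places this saddle point at a 7.5 kcal/mol barrier above the separated molecules, in electronic energy at B3LYP-D3(BJ)/def2-SVP in the gas phase. I keep the first functional name and take the other basis set, which gives a 7.4 kcal/mol barrier above the separated molecules, in electronic energy at B3LYP-D3(BJ)/6-31G(d)//B3LYP-D3(BJ)/def2-SVP in the gas phase. My list continues with a 5.7 kcal/mol barrier above the separated molecules, in electronic energy at PBE0-D3(BJ)/def2-SVP//B3LYP-D3(BJ)/def2-SVP in the gas phase. Then comes an 11.2 kcal/mol barrier above the separated molecules, in electronic energy at ωB97X-D/def2-SVP//B3LYP-D3(BJ)/def2-SVP in the gas phase. I write down a 13.2 kcal/mol barrier above the separated molecules, in electronic energy at ωB97X-D/6-311+G(d,p)//B3LYP-D3(BJ)/def2-SVP in the gas phase next. The last entry is a 13.3 kcal/mol barrier above the separated molecules, in electronic energy at M06-2X/def2-TZVP//B3LYP-D3(BJ)/def2-SVP in the gas phase.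

Now the two ends of the step, in the same order. The calculation arrives at a reaction energy of -43.1 kcal/mol between the separate, relaxed molecules of the two sides, in electronic energy at B3LYP-D3(BJ)/def2-SVP in the gas phase. I note a reaction energy of -43.0 kcal/mol between the separate, relaxed molecules of the two sides, in electronic energy at B3LYP-D3(BJ)/6-31G(d)//B3LYP-D3(BJ)/def2-SVP in the gas phase beside it. Next stands a reaction energy of -53.3 kcal/mol between the separate, relaxed molecules of the two sides, in electronic energy at PBE0-D3(BJ)/def2-SVP//B3LYP-D3(BJ)/def2-SVP in the gas phase. After that comes a reaction energy of -51.4 kcal/mol between the separate, relaxed molecules of the two sides, in electronic energy at ωB97X-D/def2-SVP//B3LYP-D3(BJ)/def2-SVP in the gas phase. The list goes on with a reaction energy of -46.4 kcal/mol between the separate, relaxed molecules of the two sides, in electronic energy at ωB97X-D/6-311+G(d,p)//B3LYP-D3(BJ)/def2-SVP in the gas phase. It closes with a reaction energy of -43.2 kcal/mol between the separate, relaxed molecules of the two sides, in electronic energy at M06-2X/def2-TZVP//B3LYP-D3(BJ)/def2-SVP in the gas phase.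

Only now do I take the shifts of the barrier, entry by entry.

Set against B3LYP-D3(BJ)/def2-SVP, B3LYP-D3(BJ)/6-31G(d)//B3LYP-D3(BJ)/def2-SVP moves the barrier, counted from the separated molecules, by 0.1 kcal/mol: the two values count as about the same; both barriers are in electronic energy in the gas phase.

On to the next entry: set against B3LYP-D3(BJ)/def2-SVP, PBE0-D3(BJ)/def2-SVP//B3LYP-D3(BJ)/def2-SVP lowers the barrier, counted from the separated molecules, by 1.8 kcal/mol; both barriers are in electronic energy in the gas phase.

I stay with the list: set against B3LYP-D3(BJ)/def2-SVP, ωB97X-D/def2-SVP//B3LYP-D3(BJ)/def2-SVP raises the barrier, counted from the separated molecules, by 3.7 kcal/mol; both barriers are in electronic energy in the gas phase.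

Then this one: set against B3LYP-D3(BJ)/def2-SVP, ωB97X-D/6-311+G(d,p)//B3LYP-D3(BJ)/def2-SVP raises the barrier, counted from the separated molecules, by 5.7 kcal/mol; both barriers are in electronic energy in the gas phase.

One entry remains: set against B3LYP-D3(BJ)/def2-SVP, M06-2X/def2-TZVP//B3LYP-D3(BJ)/def2-SVP raises the barrier, counted from the separated molecules, by 5.8 kcal/mol; both barriers are in electronic energy in the gas phase.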